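`C[C:4]([CH3:10])=[C:1](C)[N-:2][N+:9]#[C:6]c1cccc([N+](=O)[O-])c1`

The bond H10-C6 has to be made and the bond H10-C10 has to be broken in `C[C:4]([CH3:10])=[C:1](C)[N-:2][N+:9]#[C:6]c1cccc([N+](=O)[O-])c1>>C[C:4](=[CH2:10])/[C:1](C)=[N:2]\[N:9]=[CH:6]\c1cccc([N+](=O)[O-])c1`. As drawn, from left to right, this step is a [1,6] shift of hydrogen from a methyl group, cis to the dipole on the far carbon of the vinyl group, to the nitrile carbon of an N-vinyl nitrile imine, giving an azine. This shift is one of two rival steps of this nitrile imine, and this calculation does not show it to beat the other, ring closure to a 4H-pyrazole. The reactant, `C[C:4]([CH3:10])=[C:1](C)[N-:2][N+:9]#[C:6]c1cccc([N+](=O)[O-])c1`, is the nitrile imine: N2 carries a formal negative charge, N9 a formal positive charge, and N9-C6 is drawn as a triple bond. C6, the atom that receives H10, has one substituent, a phenyl ring with a nitro group meta to C6. C10 is the carbon of a methyl group on C4, with three hydrogens, H10 among them. Beside C10, C4 carries a second methyl group, and C1 carries a third. Counted along the skeleton, C10, C4, C1, N2, N9 and C6 form a chain of six atoms, and H10 passes from one end of that chain to the other. The product, `[CH2:10]=[C:4](C)/[C:1](C)=[N:2]\[N:9]=[CH:6]\c1cccc([N+](=O)[O-])c1`, is the azine, with the former H10 on C6 as the one new bond to hydrogen. C10 keeps two hydrogens and stands as a methylene end. C10-C4 rises to a double bond. C4-C1 drops to a single bond. C1-N2 rises to a double bond. N9-C6 is triple in the reactant and drawn double in the product. The formal charges on N2 and N9 are absent from the product. Both reaction energies are differences between the reactant and the product, each at its lowest located minimum, product side less reactant side; geometries, harmonic frequencies and energies are all computed at B3LYP-D3(BJ)/def2-SVP in the gas phase; in this class one molecule becomes another; free energies are for ideal gases at 298.15 K, each species at 1 atm; the entropy term of a correction is minus that temperature times the change of entropy, so a loss of entropy gives it a plus sign. This step has an electronic reaction energy of -21.9 kcal/mol; in free energy it stands at -19.3 kcal/mol: a correction of +2.6 kcal/mol. Zero-point energy and thermal enthalpy give +0.1 kcal/mol of the correction, the entropy term +2.5 kcal/mol. Across all classes, over 17,607 computed steps in which one molecule becomes another (none larger than 26 non-hydrogen atoms), the middle one of the corrections is +0.1 kcal/mol; four in five stay between -1.6 kcal/mol and +3.1 kcal/mol; for any such step of a class not counted here the rule by the count of molecules lets the electronic reaction energy stand as the estimate; margin 3.0 kcal/mol. Counting this class alone, 99 steps give a median correction of +1.4 kcal/mol, four in five between +0.6 kcal/mol and +2.5 kcal/mol; the step told here stands over that range. The class's rule gives a further step's reaction energy in free energy as its electronic reaction energy plus 1.4 kcal/mol, and its margin is 1.1 kcal/mol (how far that range reaches from its median: at least four in five of the counted steps stay within that margin); it is the correction's spread that the margin measures: how accurate the reaction energy is at this level is another matter; 1.1 kcal/mol on a median correction of 1.4 kcal/mol: more than half: what the class adds for a further step is the direction of the correction more than a number. Here the rule by the count of molecules leaves -21.9 kcal/mol as it stands, and the calculation gives -19.3 kcal/mol: a gap of 2.6 kcal/mol, inside that rule's margin of 3.0 kcal/mol. The class's rule on this step: -21.9 kcal/mol plus 1.4 kcal/mol gives -20.5 kcal/mol, which lies 1.2 kcal/mol from the computed -19.3 kcal/mol, outside the class's margin of 1.1 kcal/mol; here the class's rule comes nearer. This step's electronic reaction energy is better taken from ωB97M-V/def2-TZVP, which on the same geometries gives -31.3 kcal/mol.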